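Which bonds have to be made and broken in `N[CH:9]([NH:6][NH2:4])[CH3:5]>>[H]/[N:4]=[NH+:6]/[CH-:9]N.[CH4:5]`?

What changes in this step is this: a carbon-hydrogen bond forms, a carbon-carbon bond breaks, a hydrogen-nitrogen bond breaks and a nitrogen-nitrogen single bond becomes a double bond; the class of this step holds steps that start from one molecule, taken from a public data set and computed anew, that share one pattern of such changes with it. For the class it counts which bonds change and which of them share an atom, nothing else in the molecule; no member has more than 10 non-hydrogen atoms.

The bond to be made is C5-H4, and the two bonds to be broken are C9-C5 and N4-H4. The reactant is a single open-chain molecule, and the step ends in two molecules. Start at C9, the branching carbon of the reactant: it carries an amino group, the methyl carbon C5, one hydrogen and N6. N6 bears one hydrogen and is joined by a single bond to N4. N4 is the end nitrogen of the chain and bears two hydrogens, one of them H4. The hydrogen H4 passes from N4 to C5. C5 already carries three hydrogens, and with H4 as its fourth it comes away from C9 as methane. What is new in the other product is the double bond between N4 and N6. N4 now bears one hydrogen. N6 bears one hydrogen and a formal positive charge. C9 carries a formal negative charge, which balances the charge on N6, and its neighbours are the amino group, one hydrogen and N6.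

Geometries from B3LYP-D3(BJ)/def2-SVP; on them electronic energies in the gas phase, barriers from the minimum at the reactant end of the path. -0.4 kcal/mol: by so much this step's barrier moves from M06-2X/def2-TZVP, 67.0 kcal/mol, to ωB97M-V/def2-TZVP, 66.6 kcal/mol. Among the 57 steps of its class computed alike the median move is 0.0 kcal/mol; between -0.5 kcal/mol and +0.4 kcal/mol lie eight of ten: this step lies inside that span. The class's median move is small, 0.0 kcal/mol, so it is the allowance that counts; the barrier at ωB97M-V/def2-TZVP of a next step computed alike is estimated by its barrier at M06-2X/def2-TZVP with the class's median added, give or take 0.5 kcal/mol: the sum lay that near in eight of ten or more of the steps counted. This step's own barriers, 67.0 kcal/mol at M06-2X/def2-TZVP and 66.6 kcal/mol at ωB97M-V/def2-TZVP, differ by 0.4 kcal/mol; once the median is added the distance is 0.4 kcal/mol (the sum: 67.0 kcal/mol): within the allowance. This step is one of the 57 steps counted.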